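I start with the molecule on the left, `C[c:4]1[n:2][n:7](-c2cccc(-c3ncco3)c2)[c:8](=O)[o:3]1`. The ring with the carbonyl group has five atoms. C4 carries a methyl group and sits between N2 and O3. C8 carries the carbonyl oxygen and sits between O3 and N7. N2 and N7 are bonded to each other. N7 carries a phenyl ring, and that phenyl ring bears an oxazole ring at its meta position.

Now I write out the step: `C[c:4]1[n:2][n:7](-c2cccc(-c3ncco3)c2)[c:8](=O)[o:3]1>>C[C:4]#[N+:2][N-:7]c1cccc(-c2ncco2)c1.O=[C:8]=[O:3]`. The step drawn here, read from left to right, is a loss of carbon dioxide from a 1,3,4-oxadiazol-2(3H)-one to a nitrile imine.

I compare the two sides. C4-O3 breaks. N7-C8 breaks. So two bonds break and none forms. C8 leaves with O3 and the carbonyl oxygen as carbon dioxide. The other fragment is an open chain. C4 keeps its methyl group, N2 carries a formal positive charge, and N7 carries a formal negative charge and keeps the aryl group.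

That gives me three questions. How high is the saddle point between these two ends? How far does that number move when the level of theory changes on the same geometries? Where does the step end in energy?

One saddle point can have several barriers quoted for it, all correct, so I fix my terms now: the level is ωB97M-V/def2-TZVP//B3LYP-D3(BJ)/def2-SVP in the gas phase and the energies are given in electronic energy, unless something else is named; a barrier is counted from the reactant at its lowest located minimum. On those terms, the calculation finds a barrier in electronic energy above the reactant at its lowest located minimum at ωB97M-V/def2-TZVP//B3LYP-D3(BJ)/def2-SVP in the gas phase that comes to 59.0 kcal/mol.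

Next I keep the geometries and change the level alone. On the geometries optimised at B3LYP-D3(BJ)/def2-SVP, the saddle point's and those of the minima on both sides, the barrier in electronic energy above the reactant at its lowest located minimum in the gas phase comes to 53.5 kcal/mol at B3LYP-D3(BJ)/def2-SVP, 54.8 kcal/mol at B3LYP-D3(BJ)/6-31G(d), 61.7 kcal/mol at M06-2X/6-31G(d), 56.9 kcal/mol at ωB97X-D/6-311+G(d,p) and 59.0 kcal/mol at ωB97M-V/def2-TZVP.

I want each shift on its own, so I take three of these levels in turn. I begin with the same functional on another basis set. Set against B3LYP-D3(BJ)/def2-SVP, B3LYP-D3(BJ)/6-31G(d)//B3LYP-D3(BJ)/def2-SVP raises the barrier, counted from the reactant at its lowest located minimum, by 1.3 kcal/mol, both in electronic energy in the gas phase. Now I change the functional as well. Set against B3LYP-D3(BJ)/def2-SVP, M06-2X/6-31G(d)//B3LYP-D3(BJ)/def2-SVP raises the barrier, counted from the reactant at its lowest located minimum, by 8.2 kcal/mol, both in electronic energy in the gas phase. The third comparison brings in a basis set with diffuse functions. Set against B3LYP-D3(BJ)/def2-SVP, ωB97X-D/6-311+G(d,p)//B3LYP-D3(BJ)/def2-SVP raises the barrier, counted from the reactant at its lowest located minimum, by 3.4 kcal/mol, both in electronic energy in the gas phase.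

That leaves my last question, the far end of the path. The step has a reaction energy of 37.4 kcal/mol in electronic energy between the minima at the two ends of the path at B3LYP-D3(BJ)/def2-SVP in the gas phase. It also has a reaction energy of 43.2 kcal/mol in electronic energy between the minima at the two ends of the path at ωB97M-V/def2-TZVP//B3LYP-D3(BJ)/def2-SVP in the gas phase.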